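What could the forecaster see? The structures, the bonds that change, the level and the medium. What could it not see? Any number from the calculation. You get the same view now: `O=[c:9]1[o:8][c:7](-c2ccco2)[n:6][n:1]1C1CC1>>O=[C:9]=[O:8].c1coc([C:7]#[N+:6][N-:1]C2CC2)c1`.

As drawn, from left to right, this step is a loss of carbon dioxide from a 1,3,4-oxadiazol-2(3H)-one to a nitrile imine.

Read the ring on the left. It has five members: C9, O8, C7, N6 and N1. C9 carries the carbonyl oxygen, C7 carries the furyl group and N1 carries the cyclopropyl group. Which bonds go? Two break, C7-O8 and N1-C9, and none forms as drawn. On the right you see carbon dioxide and an open chain, with a positive N6 and a negative N1.

So what can you reason from that alone? The forecaster reasoned that a charge-separated dipole would form with no new bond to compensate, so the products should lie well above the reactant. That should make the transition state late, with both breaking bonds stretched and the ring opened wide. The forecaster pictured C7-O8 as a weakened ester-like bond and expected the furyl group to help it break. That bond should be the longer of the two at the transition state. The forecaster pictured N1-C9 as an amide-type bond stiffened by the carbonyl. It expected the lone pair on nitrogen to have to move onto N1 as the negative end, and that bond should stretch less. The forecaster reasoned that two sigma bonds of a fairly stable ring would break with no new bond forming, and it judged the barrier from that cost.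

Now you can open the calculation. The saddle point is a true one, with a single imaginary frequency of 211i cm-1. Begin with O8 and C7: the path opens with a C7-O8 distance of 1.36 Å at the reactant end of the path, and the optimised saddle point has a C7-O8 distance of 2.46 Å at the transition state. The forecast of 2.05 Å for C7-O8 came out 0.41 Å too short. Turn then to N1 and the carbonyl carbon, where the path opens with an N1-C9 distance of 1.37 Å at the reactant end of the path and the saddle point has an N1-C9 distance of 1.71 Å at the transition state. For this distance, the forecast of 1.85 Å for N1-C9 came out 0.14 Å too long, which counts as a hit. What does the motion at the saddle point do? Of the stretching of the two breaking bonds in the imaginary mode, C7-O8 makes up 61%.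

How far have the bonds come? Bond orders are Wiberg bond orders in the IAO basis and charges are IAO charges, at B3LYP-D3(BJ)/def2-SVP. The saddle point carries a C7-O8 bond order of 0.11 at the transition state and an N1-C9 bond order of 0.56. Elsewhere in the ring and its neighbours you find a C7-N6 bond order of 1.98, a C9-O8 bond order of 1.62 and an N6-N1 bond order of 1.38. C7-O8 has made 90% of its change in bond order, and N1-C9 has made 52% of its change in bond order. On average the two breaking bonds stand at 71% of their change in bond order, and the pair gives a synchronicity of 0.73 at the transition state. The blind forecast that the transition state would be late holds: this is a late transition state. The path has a single stage, and along the path C7-O8 changes before N1-C9.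

What remains is the energy. The level is ωB97M-V/def2-TZVP//B3LYP-D3(BJ)/def2-SVP in the gas phase, the energies are given in electronic energy and a barrier is counted from the minimum at the reactant end of the path, unless something else is named. The step as a whole carries a 43.6 kcal/mol reaction energy at ωB97M-V/def2-TZVP//B3LYP-D3(BJ)/def2-SVP in the gas phase, in electronic energy, between the minima at the two ends of the path. And how high is the climb itself? The calculation gives a barrier of 58.5 kcal/mol at ωB97M-V/def2-TZVP//B3LYP-D3(BJ)/def2-SVP in the gas phase, in electronic energy, above the minimum at the reactant end of the path. The blind forecast of 38.0 kcal/mol for the barrier in electronic energy above the minimum at the reactant end of the path at ωB97M-V/def2-TZVP//B3LYP-D3(BJ)/def2-SVP in the gas phase came out 20.5 kcal/mol too low.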